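`CO[C:9]([O:5][C@@H:8](c1ccccn1)[CH:2]=[CH2:7])=[CH2:1]`

Let us start with the one thing we change: the group on C8. In one member it is 2-pyridyl, in the other 3-furyl, and every other atom stays as drawn. We put both reactions on the board, the 2-pyridyl member as `CO[C:9]([O:5][C@@H:8](c1ccccn1)[CH:2]=[CH2:7])=[CH2:1]>>CO[C:9](=[O:5])[CH2:1][CH2:7]/[CH:2]=[CH:8]/c1ccccn1` and the 3-furyl member as `CO[C:9]([O:5][C@@H:8](c1ccoc1)[CH:2]=[CH2:7])=[CH2:1]>>CO[C:9](=[O:5])[CH2:1][CH2:7]/[CH:2]=[CH:8]/c1ccoc1`.

Now we read the drawings. C1-C7 forms and O5-C8 breaks. C9-O5 rises to a double bond, and C8-C2 rises to a double bond. C1-C9 drops to a single bond, and C2-C7 drops to a single bond. The changed group sits directly on C8, an atom that loses its bond to O5. C7, the atom that receives the new bond, is joined to C8 through C2.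

That leaves us with some open questions. How high is the barrier in each member? What does the swap on C8 do to the breaking bond at the saddle point? What does it do to the forming bond at the other end of the ring? Where does each reaction end?

Let us fix our terms: energies are given in electronic energy at ωB97M-V/def2-TZVP//B3LYP-D3(BJ)/def2-SVP in the gas phase and a barrier is counted from the reactant at its lowest located minimum, unless something else is named. Turning to the calculation, from the 2-pyridyl member to the 3-furyl member the barrier in electronic energy above the reactant at its lowest located minimum at ωB97M-V/def2-TZVP//B3LYP-D3(BJ)/def2-SVP in the gas phase goes down by 1.5 kcal/mol, from 24.7 kcal/mol to 23.2 kcal/mol.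

Next we go to the saddle point of each member, and for this we need one more convention: bond orders are Wiberg bond orders in the IAO basis, at B3LYP-D3(BJ)/def2-SVP. In each member the reacting atoms form a ring of six atoms, and its shape is a boat. We begin with O5-C8, the bond on the changed atom, and then take C1-C7. Setting these two bonds side by side across the pair, the two members are about the same in the C1-C7 distance, the O5-C8 distance, the share of its change in bond order that C1-C7 has made and the share of its change in bond order that O5-C8 has made, all at the transition state.

Inside each member, which of the two bonds has come further? At the transition state of the 2-pyridyl member, O5-C8 is further along than C1-C7, and O5-C8 is further along than C1-C7 at the transition state of the 3-furyl member.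

Where on the path does the saddle point sit? In the calculation, the transition state is early in both members.

Now we follow each reaction down to its product. At the end of the path, the reaction energy in electronic energy between the reactant and the product, each at its lowest located minimum at ωB97M-V/def2-TZVP//B3LYP-D3(BJ)/def2-SVP in the gas phase for the 3-furyl member, -39.6 kcal/mol, is lower than that for the 2-pyridyl member, -38.5 kcal/mol.

We close on the two computed barriers from the method of the geometries, where the barrier in electronic energy above the reactant at its lowest located minimum at B3LYP-D3(BJ)/def2-SVP in the gas phase for the 2-pyridyl member, 17.4 kcal/mol, and that for the 3-furyl member, 16.6 kcal/mol, are about the same.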